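A: Take the substituents around the reacting atoms, reading from the drawn step: `C[N+:9]([CH-:2][C:6](C1CCCC1)=[CH2:8])=[CH2:4]>>C[N:9]1[CH:2]=[C:6](C2CCCC2)[CH2:8][CH2:4]1`. N9 carries a methyl group and a formal positive charge. It is bonded to C2 and, by a double bond, to the methylene end C4. C2 bears one hydrogen and a formal negative charge. Its neighbour C6 carries the cyclopentyl group and, by a double bond, the other methylene end, C8.

B: Then the two methylene ends are the atoms that meet?

A: Yes, C4-C8 forms. Both of its carbons carry two hydrogens and no other substituent in the product. The cyclopentyl group stands on C6, next to C8, and the methyl group stands on N9, next to C4.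

B: What happens to the bonds between those ends?

A: As drawn, N9-C4 drops to a single bond, C6-C8 drops to a single bond, and C2-C6 rises to a double bond. The new ring has five members, and the product carries no formal charges.

A: As drawn, from left to right, this step is a 1,5-electrocyclisation of a C-vinyl azomethine ylide.

B: How high is the barrier of this step? And from which starting point is it counted?

A: Barriers are counted from the reactant at its lowest located minimum; unless something else is named they are given in electronic energy, in the gas phase, at ωB97M-V/def2-TZVP//B3LYP-D3(BJ)/def2-SVP. The step then has a barrier of 9.1 kcal/mol in electronic energy above the reactant at its lowest located minimum at ωB97M-V/def2-TZVP//B3LYP-D3(BJ)/def2-SVP in the gas phase.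

B: The saddle point stays one structure, and its barrier can be quoted as several numbers. What other starting point is there?

A: The minimum at the end of the path is a starting point of its own. From that zero the step has a barrier of 9.1 kcal/mol in electronic energy above the minimum at the reactant end of the path at ωB97M-V/def2-TZVP//B3LYP-D3(BJ)/def2-SVP in the gas phase.

B: Now hold the geometries and change the level. What comes out for each?

A: Keeping the structures of the saddle point and of the minima on both sides as B3LYP-D3(BJ)/def2-SVP gave them, the barrier in electronic energy above the reactant at its lowest located minimum in the gas phase is 9.7 kcal/mol at B3LYP-D3(BJ)/def2-SVP, 9.2 kcal/mol at B3LYP/6-31G(d), 8.7 kcal/mol at M06-2X/6-31G(d), 10.2 kcal/mol at ωB97X-D/def2-TZVP and 9.1 kcal/mol at ωB97M-V/def2-TZVP.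

B: And what are the shifts against the level of the geometry itself?

A: Going from B3LYP-D3(BJ)/def2-SVP to B3LYP/6-31G(d)//B3LYP-D3(BJ)/def2-SVP, in electronic energy in the gas phase, moves the barrier, counted from the reactant at its lowest located minimum, by 0.5 kcal/mol, which counts as about the same. For the second comparison, going from B3LYP-D3(BJ)/def2-SVP to ωB97X-D/def2-TZVP//B3LYP-D3(BJ)/def2-SVP, in electronic energy in the gas phase, moves the barrier, counted from the reactant at its lowest located minimum, by 0.5 kcal/mol, which counts as about the same.

B: Where does the step lead?

A: The step has a reaction energy of -40.2 kcal/mol in electronic energy between the minima at the two ends of the path at B3LYP-D3(BJ)/def2-SVP in the gas phase. It also has a reaction energy of -46.3 kcal/mol in electronic energy between the minima at the two ends of the path at ωB97M-V/def2-TZVP//B3LYP-D3(BJ)/def2-SVP in the gas phase.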